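`N#C[C:4]#[N+:3][O-:5].O=C[C:6](F)=[CH2:1]`

The question is what happens to the barrier and the transition state of this cycloaddition when the cyano group on C4 is exchanged for bromine. As drawn, the cyano member joins `N#C[C:4]#[N+:3][O-:5]` to `[CH2:1]=[C:6](F)C=O`, and the bromo member joins `[O-:5][N+:3]#[C:4]Br` to the same partner. In both, the varied group sits directly on C4, an atom that gains a bond. C4-C6 forms at C6, which carries the fluorine and the aldehyde group. O5-C1 forms at the bare methylene end C1, and a ring of five atoms closes.

The forecaster reasoned that a strongly withdrawing group on C4 would lower the barrier overall. It expected the cyano group to do this more efficiently because it would accept density through its own pi system. It expected bromine to repel the fluorine and the formyl oxygen around C6 as the new bond formed. The slim cyano group should slip past those substituents without penalty. The forecaster concluded that the cyano member would have the lower barrier by a gap that it estimated.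

Unless something else is named, an energy here is an electronic energy at ωB97M-V/def2-TZVP on geometries from B3LYP-D3(BJ)/def2-SVP in the gas phase, and a barrier is counted from the separated molecules. The order of the two barriers comes up now: the blind forecast that the cyano member would have the lower barrier does not hold: the barrier in electronic energy above the separated molecules at ωB97M-V/def2-TZVP//B3LYP-D3(BJ)/def2-SVP in the gas phase for the cyano member, 16.1 kcal/mol, is higher than that for the bromo member, 12.2 kcal/mol. As for the size of the gap, the blind forecast of 1.5 kcal/mol for the gap by which the cyano member would lie below the other, both barriers taken in electronic energy above the separated molecules at ωB97M-V/def2-TZVP//B3LYP-D3(BJ)/def2-SVP in the gas phase, came out 5.4 kcal/mol too large. Going from the cyano member to the bromo member, the barrier in electronic energy above the separated molecules at ωB97M-V/def2-TZVP//B3LYP-D3(BJ)/def2-SVP in the gas phase of the bromo member lies 3.9 kcal/mol below that of the cyano member.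

Next come the two transition states. Charges are IAO charges and bond orders are Wiberg bond orders in the IAO basis, at B3LYP-D3(BJ)/def2-SVP. The bond to ask about now is C4-C6, which ends on the atom bearing the changed group. C4-C6 at the transition state of the bromo member, 2.28 Å, is longer than that bond at the transition state of the cyano member, 2.23 Å. The other new bond is O5-C1. The two members are about the same in the O5-C1 distance, the charge on C6 and the charge on C1, all at the transition state. At the transition state of the cyano member, O5-C1 and C4-C6 are about equally far along, and at the transition state of the bromo member, O5-C1 and C4-C6 are about equally far along. For the position along the path, the transition state is early in both members.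

The charges come next, starting from C4, which bears the changed group. The charge on C4 at the transition state of the bromo member, -0.12 e, is more negative than that at the transition state of the cyano member, -0.01 e. At the oxygen end of the same unit, the charge on O5 at the transition state of the bromo member, -0.27 e, is more negative than that at the transition state of the cyano member, -0.23 e.

Both members end in a ring product, and the reaction energy in electronic energy between the separate, relaxed molecules of the two sides at ωB97M-V/def2-TZVP//B3LYP-D3(BJ)/def2-SVP in the gas phase for the cyano member, -46.1 kcal/mol, is higher than that for the bromo member, -52.0 kcal/mol. The closing comparison returns to the barriers, now with the method of the geometries: the barrier in electronic energy above the separated molecules at B3LYP-D3(BJ)/def2-SVP in the gas phase for the cyano member, 13.3 kcal/mol, is higher than that for the bromo member, 7.9 kcal/mol.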